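I fix the structure first. Everything starts from `C/C(C1OCCO1)=[C:1]1/[CH2:6][C:3](=O)[O:9]1`. It holds a four-membered ring with one oxygen atom and one carbonyl group. An exocyclic double bond runs from that ring to a carbon carrying a methyl group and a five-membered ring with two oxygen atoms. Reading round the small ring, I meet C1, C6, C3, O9, and then C1 again. C1 carries the exocyclic double bond. C6 is the ring methylene. C3 is the carbonyl carbon.

Two opposite pairs of ring bonds can break, and each pair cuts the ring into two molecules. Those are my two paths.

I write down the loss of a ketene: `C/C(C1OCCO1)=[C:1]1/[CH2:6][C:3](=O)[O:9]1>>CC(C1OCCO1)=[C:1]=[O:9].O=[C:3]=[CH2:6]`. C6-C1 breaks and C3-O9 breaks. C6-C3 rises to a double bond, and O9-C1 rises to a double bond. C3 and C6 leave as `C=C=O`. C1 and O9 stay with the side chain as `CC(=C=O)C1OCCO1`.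

Now I write down the loss of carbon dioxide: `C/C(C1OCCO1)=[C:1]1/[CH2:6][C:3](=O)[O:9]1>>CC(C1OCCO1)=[C:1]=[CH2:6].O=[C:3]=[O:9]`. C6-C3 breaks and O9-C1 breaks. C6-C1 rises to a double bond, and C3-O9 rises to a double bond. C3 and O9 leave as `O=C=O`. C1 and C6 stay with the side chain as `C=C=C(C)C1OCCO1`. So the same four ring bonds are in play, with their roles swapped.

One convention before I ask anything: by bond order is meant the Wiberg bond order in the IAO basis, at B3LYP-D3(BJ)/def2-SVP. Now my questions. How far has each breaking bond come at each saddle point? How high is each barrier? Which breaking bond is further along on each path? Where does each saddle point stand? And what does each reaction energy come to?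

I go to the saddle point of the ketene path. The optimised structure has 1.61 Å for C6-C1 and 2.38 Å for C3-O9 at the transition state of the loss of a ketene path. C3-O9 has made 85% of its change in bond order, and C6-C1 has made 24% of its change in bond order.

I turn to the other path and ask the same thing. Its optimised saddle point has 1.77 Å for C6-C3 and 2.19 Å for O9-C1 at the transition state of the loss of carbon dioxide path. O9-C1 has made 81% of its change in bond order, and C6-C3 has made 39% of its change in bond order.

Now the energies. What follows is electronic energy at ωB97M-V/def2-TZVP on geometries from B3LYP-D3(BJ)/def2-SVP in the gas phase, with each barrier counted from the reactant at its lowest located minimum, wherever nothing else is named. I set the two barriers side by side. Going from the loss of carbon dioxide path to the loss of a ketene path lowers the barrier in electronic energy above the reactant at its lowest located minimum at ωB97M-V/def2-TZVP//B3LYP-D3(BJ)/def2-SVP in the gas phase by 1.8 kcal/mol, from 50.4 kcal/mol to 48.6 kcal/mol. The verdict stands at ωB97M-V/def2-TZVP: the loss of a ketene path is favoured over the loss of carbon dioxide path, of the paths computed. The levels tried are divided on this verdict.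

What sets the two saddle points apart? I take the breaking pair on the ketene path. C3-O9 is further along than C6-C1 at the transition state of the loss of a ketene path. I take the breaking pair on the carbon dioxide path. At the transition state of the loss of carbon dioxide path, O9-C1 is further along than C6-C3.

Where does each saddle point stand along its path? The transition state of the loss of a ketene path is central, and the transition state of the loss of carbon dioxide path is late.

What about the two product sides? The reaction energy in electronic energy between the separate, relaxed molecules of the two sides at ωB97M-V/def2-TZVP//B3LYP-D3(BJ)/def2-SVP in the gas phase on the loss of a ketene path, 30.1 kcal/mol, is higher than that on the loss of carbon dioxide path, 3.0 kcal/mol.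

I finish with the level of the geometries. There, the barrier in electronic energy above the reactant at its lowest located minimum at B3LYP-D3(BJ)/def2-SVP in the gas phase on the loss of carbon dioxide path, 46.4 kcal/mol, and that on the loss of a ketene path, 47.2 kcal/mol, are about the same.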